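`O=[c:6]1[o:7][n:1][c:4]([CH2:2]c2cccnc2)[o:3]1`

Carbon C4 of the ring carries the methylene carbon C2 with its pyridine ring, and carbon C6 carries a carbonyl oxygen outside the ring, as drawn in `O=[c:6]1[o:7][n:1][c:4]([CH2:2]c2cccnc2)[o:3]1>>O=[C:6]=[O:7].c1cncc([CH2:2][N:1]=[C:4]=[O:3])c1`.

The step drawn here, read from left to right, is a loss of carbon dioxide from a dioxazolone to an isocyanate (the Lossen type).

What stands on each side? On the left there is one molecule, `O=c1onc(Cc2cccnc2)o1`, whose five-membered ring holds two carbons, two oxygens and one nitrogen. On the right there are two molecules: carbon dioxide, `O=C=O`, and the isocyanate, `O=C=NCc1cccnc1`.

Which bonds are gone on the product side? Three bonds break. Inside the ring, N1-O7 breaks and C6-O3 breaks. These two breaks part the ring into two pieces, and the piece with C6 and O7 is the carbon dioxide. Outside the ring, C2-C4 breaks, and this cuts the methylene carbon from the ring carbon that held it.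

Which bond is new? One bond forms, C2-N1. In the reactant N1 carries no hydrogen and no group outside the ring; in the isocyanate it carries the methylene carbon C2.

What becomes of the oxygens that lose a ring bond? O3 stays on C4, and C4-O3 rises to a double bond. O7 stays on C6, and O7-C6 rises to a double bond.

Everything here is at B3LYP-D3(BJ)/def2-SVP in the gas phase, the geometries and harmonic frequencies too; the class is one in which one molecule becomes two; both reaction energies are taken between the separate, relaxed molecules of the two sides, the reactant side's energy being taken off the product side's. This step's reaction energy: -38.8 kcal/mol in electronic energy, -41.3 kcal/mol with zero-point energy; the correction is -2.5 kcal/mol. Every vibration keeps some energy even at absolute zero, its zero-point energy; two molecules made from one have fewer vibrations together than the one had. Leaving the class aside and counting all 8,144 computed steps in which one molecule becomes two, none larger than 24 non-hydrogen atoms, the median of the corrections is -3.8 kcal/mol and four in five fall between -5.0 kcal/mol and -2.4 kcal/mol; without a class to go by, the estimate is the electronic reaction energy less 3.8 kcal/mol, give or take 1.4 kcal/mol. In this one class 256 steps are counted: median correction -2.6 kcal/mol, four fifths of them between -2.8 kcal/mol and -2.5 kcal/mol; this step's own correction lies at the upper end of that range. To estimate the reaction energy with zero-point energy of a further step of this class, take 2.6 kcal/mol off its electronic reaction energy and allow 0.2 kcal/mol (how far that range reaches from its median); both margins are on the correction between the two kinds of energy, neither on the level's own error. On this step the coarser rule gives -42.6 kcal/mol against -41.3 kcal/mol computed: 1.3 kcal/mol apart, inside the coarser rule's margin of 1.4 kcal/mol. The class's rule yields -38.8 kcal/mol less 2.6 kcal/mol, that is -41.4 kcal/mol, and leaves 0.1 kcal/mol to the computed -41.3 kcal/mol: inside the class's margin of 0.2 kcal/mol; on this step the class's rule is the closer of the two.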